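Question: what is the barrier of the step `c1cc(ccc1OC(F)(F)F)C(NNC(=O)c1[c:5]([O-:3])cccn1)=O.[CH3:2][Br:6]>>c1cc(ccc1OC(F)(F)F)C(=O)NNC(c1[c:5](cccn1)[O:3][CH3:2])=O.[Br-:6]`, given that one saddle point can be quoted as several correct numbers?

Answer: the bonds to account for are O3-C2, which forms, and C2-Br6, which breaks. In the reactants O3 carries the negative charge of the substrate and sits on the ring carbon C5, and C2 is the methyl carbon of the bromomethane, bonded to Br6. In the products O3 and C2 are joined and Br6 stands alone as bromide. The rest of the substrate, with its two carbonyl groups and its second ring, is the same on both sides. As drawn, the step is a halide displacement at carbon by an aryloxide.

Three things are open. How high is the saddle point? How does that height shift with the kind of energy? From which zero is it counted?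

For the height, barriers start from the isolated molecules, as gas-phase electronic energy, unless said otherwise. OrbMol v2 (a neural network potential) provided both geometries and energies. On this convention the step has a 4.8 kcal/mol barrier in electronic energy above the isolated molecules. The path was traced from one initial conformer.

The kind of energy comes next. The treatment of low modes after Grimme gives each vibration an entropy between that of a harmonic oscillator and that of a free rotor, closer to the rotor the softer the vibration, while zero-point energy and enthalpy stay harmonic. The barrier from the isolated molecules grows by 12.0 kcal/mol once free energy (298 K and 1 atm, low modes treated after Grimme) replaces electronic energy. The step then stands at a 16.8 kcal/mol barrier in free energy above the separated molecules.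

The count also needs a zero, and the substrate and the bromomethane offer two: the partners apart, or the partners bound to each other in one minimum. The second zero gives a 15.8 kcal/mol barrier in electronic energy above the complex of the two partners. The electronic barrier is 11.0 kcal/mol higher from the complex of the two partners than from the separate molecules. That zero also carries a 17.1 kcal/mol barrier in free energy above the complex of the two partners. The potential mimics ωB97M-V in def2-TZVPD.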